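The reactant side shows a three-membered aziridine ring of two carbons and a nitrogen, with an acetyl group on one ring carbon. The labelled reaction is `O=[C:3]([CH3:5])[C@@H:9]1[NH:8][CH2:7]1>>O=[C:3]=[CH:9][CH3:5].[NH:8]=[CH2:7]`. On the product side stand methylketene and methanimine. As drawn, C5-C9 forms, while C5-C3, C9-C7 and C9-N8 break. In the calculation, the product end of the path is one complex in which the product molecules lie side by side.

The IAO charges on the labelled atoms, at B3LYP-D3(BJ)/def2-SVP, in e, each at the reactant end of the path, at the transition state and at the product end: C5 -0.44, -0.39, -0.36; C3 0.37, 0.35, 0.42; C9 -0.09, -0.25, -0.35; C7 -0.15, -0.07, -0.08; N8 -0.40, -0.39, -0.39. C9 is the ring carbon that carries the acetyl group, with the carbonyl carbon, the ring methylene and the ring nitrogen as its neighbours, and the largest shift toward negative charge among the labelled atoms on the way to the transition state is C9's: 0.16 e.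

Once more in the order reactant end of the path, transition state, product end, the bonds that change have these Wiberg orders (IAO basis, at B3LYP-D3(BJ)/def2-SVP): C5-C9 0.00, 0.31, 1.01; C5-C3 1.00, 0.69, 0.02; C9-C7 0.94, 0.08, 0.00; C9-N8 0.97, 0.08, 0.01; C3-C9 0.99, 1.48, 1.73; C7-N8 1.01, 1.94, 2.04. C9-N8 joins the substituted ring carbon to the ring nitrogen, and C5-C9 is the new link between the acetyl methyl carbon and that same ring carbon; of the bonds that form or break, C9-N8, which breaks, has come furthest at the transition state, 92% of its change in bond order, and C5-C9, which forms, least, 31%. A synchronicity of 1 would mean that the bonds that form or break (C5-C9, C5-C3, C9-C7 and C9-N8) have all gone through the same share of their change in bond order at the transition state; it is 0.67, and the bonds that only change their order are not counted in it. In the mode that belongs to the single imaginary frequency of 408i cm-1 at the transition state, C9-C7 and C9-N8 have the largest shares of the stretching of the four forming and breaking bonds: 31% and 29%. The Wiberg orders of an atom's own changing bonds, summed at the reactant end of the path, then at the transition state, then at the product end: C9 (C5-C9, C9-C7, C9-N8 and C3-C9): 2.90, 1.95, 2.75, with its lowest value at the transition state. For this cleavage of the aziridine ring with transfer of the methyl group from the carbonyl carbon, the computed path has a barrier of 81.2 kcal/mol in electronic energy above the minimum at the reactant end of the path at ωB97M-V/def2-TZVP//B3LYP-D3(BJ)/def2-SVP in the gas phase.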